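The bonds to make in `C=CC[N+:7](=[CH2:8])[O-:9].c1csc([C:5]#[CH:1])c1>>C=CC[N:7]1[CH2:8][CH:1]=[C:5](c2cccs2)[O:9]1` are C8-C1 and O9-C5. The step drawn here, read from left to right, is a 1,3-dipolar cycloaddition of a nitrone to an alkyne.

What does the nitrone bring? In `C=CC[N+:7](=[CH2:8])[O-:9]`, N7 carries a positive formal charge and O9, bonded to it, a negative one. N7 is double-bonded to C8, a methylene carbon with two hydrogens, and its remaining substituent is an allyl group.

What does the alkyne bring? In `[CH:1]#[C:5]c1cccs1`, C1 and C5 are joined by a triple bond. C1 is the terminal carbon and bears one hydrogen. C5 bears a thiophene ring, attached through the ring carbon next to sulfur.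

What stands on the right? The product `C=CC[N:7]1[CH2:8][CH:1]=[C:5](c2cccs2)[O:9]1` is a five-membered ring of one nitrogen, one oxygen and three carbons, and it has no formal charges. The new bond C8-C1 joins the methylene carbon to the terminal alkyne carbon. The new bond O9-C5 puts the oxygen on the carbon that bears the thiophene ring.

Is any bond gone? None of the drawn bonds breaks outright. C8-N7 drops to a single bond, and C1-C5, triple in the alkyne, is a double bond in the ring.

The energies are electronic, in the gas phase; one set of geometries, optimised at B3LYP-D3(BJ)/def2-SVP, serves both levels; reaction energies are differences between the separate, relaxed molecules of the two sides. For this step the calculation gives a reaction energy of -44.5 kcal/mol at B3LYP/def2-SVP and of -51.8 kcal/mol at B3LYP-D3(BJ)/def2-SVP; that is a shift of -7.3 kcal/mol. Among the 416 steps counted for this class, the shift has a median of -6.9 kcal/mol, eight of ten from -8.7 kcal/mol to -5.4 kcal/mol; this step is among those counted and lies inside that span. With a further step of this class in hand, the estimate of the reaction energy at B3LYP-D3(BJ)/def2-SVP is the value at B3LYP/def2-SVP less 6.9 kcal/mol, usually to within 1.8 kcal/mol, as far as that span reaches from the median; the margin is on the shift between the two levels alone, not on how accurate either level is. Applied to this step, the rule turns -44.5 kcal/mol into -51.4 kcal/mol (less 6.9 kcal/mol), against -51.8 kcal/mol at B3LYP-D3(BJ)/def2-SVP; the two values lie 0.4 kcal/mol apart, inside the margin.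

How often such an estimate holds was counted on some computed cases of the class; for further cases it may hold less often.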